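How high is the barrier of this ring closure, and which number should I quote as "the barrier"?

That is a good thing to ask, and the drawing is the place to start. Look at the groups on the reacting atoms in `CC[C:8]#[N+:7][O-:6].C[C:1]#[C:5]C=O>>CC[c:8]1[n:7][o:6][c:5](C=O)[c:1]1C`: an ethyl group sits on C8, a methyl group on C1, and an aldehyde group on C5. As drawn, N7 bears a positive charge and O6 a negative one. C8-C1 and O6-C5 are the two bonds that form, and the product carries a five-membered ring.

As drawn, from left to right, this step is a 1,3-dipolar cycloaddition of a nitrile oxide to an alkyne.

Before any calculation, what can we say from the structures alone? One would expect the aldehyde on C5 to be the main activating group. The ethyl and methyl groups should neither help nor hinder much. The forecaster expected a barrier lower than that of an alkyne without the aldehyde. It reasoned that two pi bonds would be traded for two new sigma bonds. That trade should leave the product well below the reactants.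

Now we need a convention for the count. Here the level is ωB97M-V/def2-TZVP//B3LYP-D3(BJ)/def2-SVP in the gas phase, energies are told in electronic energy and a barrier is measured from the separated molecules, save where something else is named.

The calculation gives a 15.1 kcal/mol barrier in electronic energy above the separated molecules at ωB97M-V/def2-TZVP//B3LYP-D3(BJ)/def2-SVP in the gas phase. On the height of the climb, the blind forecast of 11.0 kcal/mol for the barrier in electronic energy above the separated molecules at ωB97M-V/def2-TZVP//B3LYP-D3(BJ)/def2-SVP in the gas phase was 4.1 kcal/mol too low.

That is the bare electronic figure, and other kinds of energy can be quoted for the same saddle point. Zero-point energy is the vibrational energy that a molecule keeps even in its lowest state, and the bare electronic energy leaves it out. With that term included, the count arrives at a 16.1 kcal/mol barrier in electronic energy with zero-point energy above the separated molecules at ωB97M-V/def2-TZVP//B3LYP-D3(BJ)/def2-SVP in the gas phase. The barrier, counted from the separated molecules, moves by 1.0 kcal/mol when electronic energy with zero-point energy takes the place of electronic energy at B3LYP-D3(BJ)/def2-SVP in the gas phase: the two values count as about the same.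

Enthalpy is the next kind, and here we meet a 15.5 kcal/mol barrier in enthalpy above the separated molecules at ωB97M-V/def2-TZVP//B3LYP-D3(BJ)/def2-SVP in the gas phase. The barrier, counted from the separated molecules, moves by 0.4 kcal/mol when enthalpy takes the place of electronic energy at B3LYP-D3(BJ)/def2-SVP in the gas phase: the two values count as about the same.

Free energy then brings a 29.0 kcal/mol barrier in free energy (harmonic, 1 atm) above the separated molecules at ωB97M-V/def2-TZVP//B3LYP-D3(BJ)/def2-SVP in the gas phase. The barrier, counted from the separated molecules, rises by 13.9 kcal/mol when free energy (harmonic, 1 atm) takes the place of electronic energy at B3LYP-D3(BJ)/def2-SVP in the gas phase.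

A new treatment of the low modes leads to a 29.2 kcal/mol barrier in free energy (low modes after Grimme, 1 atm) above the separated molecules at ωB97M-V/def2-TZVP//B3LYP-D3(BJ)/def2-SVP in the gas phase. A new standard state leads to a 27.1 kcal/mol barrier in free energy (harmonic, 1 M) above the separated molecules at ωB97M-V/def2-TZVP//B3LYP-D3(BJ)/def2-SVP in the gas phase. With both in place, the figure is a 27.3 kcal/mol barrier in free energy (low modes after Grimme, 1 M) above the separated molecules at ωB97M-V/def2-TZVP//B3LYP-D3(BJ)/def2-SVP in the gas phase.

Where does the count begin? Up to now it has begun at the separated molecules, but the two partners also form a complex at the reactant end of the path. From that complex we get an 18.4 kcal/mol barrier in electronic energy above the complex of the two partners at ωB97M-V/def2-TZVP//B3LYP-D3(BJ)/def2-SVP in the gas phase. Free energy from the same start gives a 24.0 kcal/mol barrier in free energy (harmonic, 1 atm) above the complex of the two partners at ωB97M-V/def2-TZVP//B3LYP-D3(BJ)/def2-SVP in the gas phase.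

Last, where does the step lead?

The path ends with a reaction energy of -80.6 kcal/mol in electronic energy between the minima at the two ends of the path at ωB97M-V/def2-TZVP//B3LYP-D3(BJ)/def2-SVP in the gas phase.

The smaller basis shows a reaction energy of -77.5 kcal/mol in electronic energy between the minima at the two ends of the path at B3LYP-D3(BJ)/def2-SVP in the gas phase.

The two sides show a reaction energy of -83.9 kcal/mol in electronic energy between the separate, relaxed molecules of the two sides at ωB97M-V/def2-TZVP//B3LYP-D3(BJ)/def2-SVP in the gas phase.

The blind forecast of -68.0 kcal/mol for the reaction energy in electronic energy between the separate, relaxed molecules of the two sides at ωB97M-V/def2-TZVP//B3LYP-D3(BJ)/def2-SVP in the gas phase was 15.9 kcal/mol too high.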